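Question: for the rearrangement `CC(=O)OC[C:8]#[C:5][CH2:9][O:4][CH:6]=[CH2:2]>>CC(=O)OC[C:8]([CH2:2][CH:6]=[O:4])=[C:5]=[CH2:9]`, how high is the barrier at the level of the geometry, and what does each further level give for it?

The bonds change within a ring of six reacting atoms at the saddle point: C2, C6, O4, C9, C5 and C8. In the reactant `[CH2:2]=[CH:6][O:4][CH2:9][C:5]#[C:8]COC(C)=O` these atoms stand in an open chain. The vinyl group, C2 and C6, hangs on the ether oxygen O4. O4 is joined to the methylene carbon C9, and C9 leads into the alkyne carbons C5 and C8. C8 carries the methylene group that bears the acetate, and the acetate takes no part in the bond changes. To reach `[CH2:9]=[C:5]=[C:8]([CH2:2][CH:6]=[O:4])COC(C)=O`, C2-C8 forms as the one new bond, and O4-C9 breaks. Around the ring the other four bonds change their order. C6-O4 rises to a double bond and gives the aldehyde. C9-C5 rises to a double bond. C2-C6 drops to a single bond. The triple bond C5-C8 is drawn as a double bond in the product, so C9, C5 and C8 make up an allene.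

How high does the molecule have to climb to close this ring of changing bonds? One convention comes ahead of any energy: what follows is electronic energy at B3LYP-D3(BJ)/def2-SVP in the gas phase wherever nothing else is named, with each barrier counted from the reactant at its lowest located minimum. On its own geometries the calculation finds a barrier of 27.4 kcal/mol in electronic energy above the reactant at its lowest located minimum at B3LYP-D3(BJ)/def2-SVP in the gas phase. The step as a whole comes with a reaction energy of -25.4 kcal/mol in electronic energy between the separate, relaxed molecules of the two sides at B3LYP-D3(BJ)/def2-SVP in the gas phase.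

What do the other levels give as single points on the same optimised structures? The level that carries the same name apart from the dispersion term comes next, and it yields a barrier of 28.8 kcal/mol in electronic energy above the reactant at its lowest located minimum at B3LYP/def2-SVP//B3LYP-D3(BJ)/def2-SVP in the gas phase. Set against the geometry's own level, in electronic energy in the gas phase, the change from B3LYP-D3(BJ)/def2-SVP to B3LYP/def2-SVP//B3LYP-D3(BJ)/def2-SVP raises the barrier, counted from the reactant at its lowest located minimum, by 1.4 kcal/mol.

Then come the three levels whose names begin alike and end in different basis sets. On the same geometries, the one of them that keeps the basis set of the optimisation yields a barrier of 32.5 kcal/mol in electronic energy above the reactant at its lowest located minimum at ωB97X-D/def2-SVP//B3LYP-D3(BJ)/def2-SVP in the gas phase. As for the shift, in electronic energy in the gas phase, the change from B3LYP-D3(BJ)/def2-SVP to ωB97X-D/def2-SVP//B3LYP-D3(BJ)/def2-SVP raises the barrier, counted from the reactant at its lowest located minimum, by 5.1 kcal/mol. The reaction energy there is a reaction energy of -25.7 kcal/mol in electronic energy between the separate, relaxed molecules of the two sides at ωB97X-D/def2-SVP//B3LYP-D3(BJ)/def2-SVP in the gas phase. With the next basis set, the result is a barrier of 31.4 kcal/mol in electronic energy above the reactant at its lowest located minimum at ωB97X-D/6-311+G(d,p)//B3LYP-D3(BJ)/def2-SVP in the gas phase. Here in electronic energy in the gas phase, the change from B3LYP-D3(BJ)/def2-SVP to ωB97X-D/6-311+G(d,p)//B3LYP-D3(BJ)/def2-SVP raises the barrier, counted from the reactant at its lowest located minimum, by 4.0 kcal/mol. The remaining basis set leads to a barrier of 32.2 kcal/mol in electronic energy above the reactant at its lowest located minimum at ωB97X-D/def2-TZVP//B3LYP-D3(BJ)/def2-SVP in the gas phase. For this level, in electronic energy in the gas phase, the change from B3LYP-D3(BJ)/def2-SVP to ωB97X-D/def2-TZVP//B3LYP-D3(BJ)/def2-SVP raises the barrier, counted from the reactant at its lowest located minimum, by 4.8 kcal/mol.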